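Start with the drawing: `CO[CH:7]=[C:1]=O.FC(F)(F)c1cccc([CH:4]=[O:5])c1>>CO[C@H:7]1[C:1](=O)[O:5][C@@H:4]1c1cccc(C(F)(F)F)c1`. On the left, C7 carries a methoxy group and a hydrogen and is doubly bonded to C1, and C1 is doubly bonded to its own oxygen. In the second molecule, C4 carries a hydrogen and a benzene ring, the trifluoromethyl group stands meta to C4 on that ring, and O5 is doubly bonded to C4. What has to change? Two bonds form, C7-C4 and C1-O5. C7-C1 drops to a single bond, and so does C4-O5. The product on the right holds a four-membered ring. In that product, O5 is bonded to C1 and C4, C7 keeps the methoxy group, and C4 keeps the benzene ring.

The step drawn here, read from left to right, is a [2+2] cycloaddition of a ketene with a carbonyl compound to a beta-lactone.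

How high is the barrier of this step? And when you quote one number for it, from where are you counting, and with which method? Let's settle the convention now: energies are given in electronic energy at ωB97M-V/def2-TZVP//B3LYP-D3(BJ)/def2-SVP in the gas phase, unless something else is named, and a barrier is counted from the separated molecules. This step has a barrier in electronic energy above the separated molecules at ωB97M-V/def2-TZVP//B3LYP-D3(BJ)/def2-SVP in the gas phase that comes to 12.3 kcal/mol.

Is that the only starting point on offer? Let the two molecules meet and they form a complex, the minimum at the reactant end of the path. Take that minimum as your zero. The same saddle point then has a barrier in electronic energy above the complex of the two partners at ωB97M-V/def2-TZVP//B3LYP-D3(BJ)/def2-SVP in the gas phase that comes to 15.8 kcal/mol. How far apart do the two zeros lie on the level used for the geometries? Counted from the complex of the two partners the barrier in electronic energy at B3LYP-D3(BJ)/def2-SVP in the gas phase is 5.8 kcal/mol higher than counted from the separated molecules. One caution: in a basis of this size each partner borrows the other's basis functions once the two are close, which lowers the complex and the transition state by a few kcal/mol against the separated molecules (basis-set superposition).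

Now hold the structures fixed and change only the method. What does each method give? On the geometries optimised at B3LYP-D3(BJ)/def2-SVP, the saddle point's and those of the minima on both sides, the barrier in electronic energy above the separated molecules in the gas phase comes to 5.7 kcal/mol at B3LYP-D3(BJ)/def2-SVP, 10.0 kcal/mol at B3LYP/6-31G(d), 6.6 kcal/mol at PBE0-D3(BJ)/def2-TZVP, 13.1 kcal/mol at ωB97X-D/6-311+G(d,p) and 12.3 kcal/mol at ωB97M-V/def2-TZVP. Against what do you set these values? Against the level on which the geometries were optimised, one method at a time. Take the first comparison: set against B3LYP-D3(BJ)/def2-SVP, B3LYP/6-31G(d)//B3LYP-D3(BJ)/def2-SVP raises the barrier, counted from the separated molecules, by 4.3 kcal/mol, both in electronic energy in the gas phase. Next, set against B3LYP-D3(BJ)/def2-SVP, PBE0-D3(BJ)/def2-TZVP//B3LYP-D3(BJ)/def2-SVP moves the barrier, counted from the separated molecules, by 0.9 kcal/mol, which counts as about the same, both in electronic energy in the gas phase. Then, set against B3LYP-D3(BJ)/def2-SVP, ωB97X-D/6-311+G(d,p)//B3LYP-D3(BJ)/def2-SVP raises the barrier, counted from the separated molecules, by 7.4 kcal/mol, both in electronic energy in the gas phase.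

And where does the step lead, once the ring has closed? Two values answer that. The path ends with a reaction energy in electronic energy between the minima at the two ends of the path at B3LYP-D3(BJ)/def2-SVP in the gas phase that comes to -31.3 kcal/mol. The step has a reaction energy in electronic energy between the minima at the two ends of the path at ωB97M-V/def2-TZVP//B3LYP-D3(BJ)/def2-SVP in the gas phase that comes to -35.3 kcal/mol.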